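The ring of atoms in which the bonds change is the thing to look for in this step: `F[C:2]([CH2:1][C@@H:8](c1ccccc1)[CH:4]=[CH2:9])=[CH2:7]>>F[C:2](=[CH2:1])[CH2:7][CH2:9]/[CH:4]=[CH:8]/c1ccccc1`. At the saddle point the reacting atoms C7, C2, C1, C8, C4 and C9 form a ring of six atoms, and its shape is a boat.

What can be read off the drawing? On the left, C2 carries the fluorine and is double-bonded to C7. C1 links C2 to C8, and C8 carries the phenyl ring and is joined to C4, which is double-bonded to C9. On the right, C9-C7 is a new bond between the two terminal methylene carbons, and C8-C1 breaks. C4-C8 rises to a double bond, and so does C1-C2. C9-C4 drops to a single bond, and so does C2-C7.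

The step drawn here, read from left to right, is a Cope rearrangement.

What is still open? How high does this saddle point stand above the reactant? Where does the product lie? How many kilocalories separate the barrier at one level from the barrier at another?

The saddle point and the minima on both sides were optimised at B3LYP-D3(BJ)/def2-SVP, and each other level here is a single point on those structures. Here the level is B3LYP-D3(BJ)/def2-SVP in the gas phase, energies are told in electronic energy and a barrier is measured from the reactant at its lowest located minimum, save where something else is named.

So how high is the pass? The calculation starts from a barrier that comes to 34.4 kcal/mol above the reactant at its lowest located minimum, in electronic energy at B3LYP-D3(BJ)/def2-SVP in the gas phase. A single point with a second functional and basis set brings a barrier that comes to 39.7 kcal/mol above the reactant at its lowest located minimum, in electronic energy at M06-2X/6-311+G(d,p)//B3LYP-D3(BJ)/def2-SVP in the gas phase. A further single point brings a barrier that comes to 42.1 kcal/mol above the reactant at its lowest located minimum, in electronic energy at ωB97M-V/def2-TZVP//B3LYP-D3(BJ)/def2-SVP in the gas phase.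

And the two ends of the step? The optimised structures give a reaction energy that comes to -4.6 kcal/mol between the reactant and the product, each at its lowest located minimum, in electronic energy at B3LYP-D3(BJ)/def2-SVP in the gas phase. The next single point gives a reaction energy that comes to -2.9 kcal/mol between the reactant and the product, each at its lowest located minimum, in electronic energy at M06-2X/6-311+G(d,p)//B3LYP-D3(BJ)/def2-SVP in the gas phase. The last one gives a reaction energy that comes to -2.8 kcal/mol between the reactant and the product, each at its lowest located minimum, in electronic energy at ωB97M-V/def2-TZVP//B3LYP-D3(BJ)/def2-SVP in the gas phase.

Back to the barrier: what does each change of level amount to in kilocalories?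

Set against B3LYP-D3(BJ)/def2-SVP, M06-2X/6-311+G(d,p)//B3LYP-D3(BJ)/def2-SVP raises the barrier, counted from the reactant at its lowest located minimum, by 5.3 kcal/mol; both barriers are in electronic energy in the gas phase. Set against B3LYP-D3(BJ)/def2-SVP, ωB97M-V/def2-TZVP//B3LYP-D3(BJ)/def2-SVP raises the barrier, counted from the reactant at its lowest located minimum, by 7.7 kcal/mol; both barriers are in electronic energy in the gas phase.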